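Read from left to right, the step is `CC(=O)N(C)[C:9](=[CH2:5])[N-:6][N+:8]#[C:7]C>>CC(=O)N(C)[C:9]1=[N:6][N:8]=[C:7](C)[CH2:5]1`. C5 is a methylene end, doubly bonded to C9. C9 also carries a nitrogen that bears a methyl group and an acetyl group, and its third neighbour is N6. N6 has a formal negative charge and is joined to N8, which has a formal positive charge. N8 is triple-bonded to C7, and C7 bears a methyl group. The chain C5, C9, N6, N8, C7 thus links its two end carbons through three atoms. The product as drawn holds a five-membered ring and no formal charges. The bond that closes this ring is C7-C5, which forms between the methylene end and the carbon bearing the methyl group. The nitrogen with the acetyl group stays on C9, outside the ring. The drawing changes at other bonds too: N6-C9 rises to a double bond, C9-C5 drops to a single bond, and C7-N8, triple in the reactant, is drawn double in the product.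

As drawn, from left to right, this step is a 1,5-electrocyclisation of an N-vinyl nitrile imine.

In what follows, energies are given in electronic energy at B3LYP-D3(BJ)/def2-SVP in the gas phase, unless something else is named, and a barrier is counted from the minimum at the reactant end of the path, and bond orders are Wiberg bond orders in the IAO basis. The structures leave open where the transition state lies, how far the bond change has come there and how high the barrier is. The path runs in one stage. Where does the transition state lie? The transition state comes at 26% of the stretch of the path in which the bonds change. How far has the bond change come at that transition state? Judged by how far the bond change has come at the transition state, 23% (under 40% early, over 60% late), the transition state is early; the per cent of the stretch says where it lies on the way, which is another measure.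

The bond to look at there is C7-C5, between the methylene end C5 and the methyl-bearing C7. 26% into the stretch of the path in which the bonds change, the electronic energy at B3LYP-D3(BJ)/def2-SVP in the gas phase stands at 13.2 kcal/mol above the minimum at the reactant end of the path; C7-C5 is 2.48 Å long (bond order 0.29). How high is the barrier of this step? The calculation gives a barrier of 13.2 kcal/mol in electronic energy above the minimum at the reactant end of the path at B3LYP-D3(BJ)/def2-SVP in the gas phase. Beside it stands a barrier of 11.0 kcal/mol in electronic energy above the minimum at the reactant end of the path at ωB97M-V/def2-TZVP//B3LYP-D3(BJ)/def2-SVP in the gas phase.

At what point of the stretch has C7-C5 reached the middle of its change? C7-C5 reaches half of its change at 48% of the stretch of the path in which the bonds change. The atoms to look at next are again C5 and C7. 77% into the stretch of the path in which the bonds change, the electronic energy at B3LYP-D3(BJ)/def2-SVP in the gas phase stands at 11.9 kcal/mol below the minimum at the reactant end of the path; C7-C5 is 1.90 Å long (bond order 0.83). The point at 77% of that stretch is not the path's end: its energy stands 36.7 kcal/mol above the minimum at the product end of the path. For the whole step the calculation finds a reaction energy of -48.6 kcal/mol in electronic energy between the minima at the two ends of the path at B3LYP-D3(BJ)/def2-SVP in the gas phase. This step's reaction energy is better taken from ωB97M-V/def2-TZVP, which on the same geometries gives -58.4 kcal/mol.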